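Take the bonds first, in `COC(=O)C[C:8]#[N+:3][N-:2][C:5](C(C)(C)C)=[O:1]>>COC(=O)C[c:8]1[n:3][n:2][c:5](C(C)(C)C)[o:1]1`. As drawn, C8-O1 forms and no bond breaks. O1 is the carbonyl oxygen on C5, the carbon that also bears the tert-butyl group, and C8 is the carbon triply bonded to N3, with the ester group one methylene away. Around the new bond the rest of the chain reorganises: C5-O1 drops to a single bond, N2-C5 rises to a double bond, and C8-N3, triple on the left, is a ring bond on the right. The product carries a five-membered ring. As drawn, from left to right, this step is a ring closure of an N-acyl nitrile imine to a 1,3,4-oxadiazole.

So how high is the barrier to this closure? And when you say "the barrier", which number do you mean? One saddle point can be quoted as several numbers, all correct. Let us go through them one at a time.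

Fix the ground first: unless the sentence names something else, read every energy as electronic energy at ωB97M-V/def2-TZVP on geometries from B3LYP-D3(BJ)/def2-SVP in the gas phase and every barrier as measured from the reactant at its lowest located minimum. On that footing, the calculation finds a barrier that comes to 4.7 kcal/mol in electronic energy above the reactant at its lowest located minimum at ωB97M-V/def2-TZVP//B3LYP-D3(BJ)/def2-SVP in the gas phase.

What happens once the molecule vibrates? Zero-point energy is the vibrational energy that a molecule keeps even at absolute zero. Include it and you arrive at a barrier that comes to 4.2 kcal/mol in electronic energy with zero-point energy above the reactant at its lowest located minimum at ωB97M-V/def2-TZVP//B3LYP-D3(BJ)/def2-SVP in the gas phase. Going from electronic energy to electronic energy with zero-point energy at B3LYP-D3(BJ)/def2-SVP in the gas phase moves the barrier, counted from the reactant at its lowest located minimum, by 0.5 kcal/mol: the two values count as about the same.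

Now take enthalpy, and you have a barrier that comes to 3.6 kcal/mol in enthalpy above the reactant at its lowest located minimum at ωB97M-V/def2-TZVP//B3LYP-D3(BJ)/def2-SVP in the gas phase. Going from electronic energy to enthalpy at B3LYP-D3(BJ)/def2-SVP in the gas phase lowers the barrier, counted from the reactant at its lowest located minimum, by 1.1 kcal/mol.

What about free energy? The harmonic treatment gives a barrier that comes to 6.4 kcal/mol in free energy (harmonic, 1 atm) above the reactant at its lowest located minimum at ωB97M-V/def2-TZVP//B3LYP-D3(BJ)/def2-SVP in the gas phase. Going from electronic energy to free energy (harmonic, 1 atm) at B3LYP-D3(BJ)/def2-SVP in the gas phase raises the barrier, counted from the reactant at its lowest located minimum, by 1.7 kcal/mol.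

Does the handling of the low modes matter? After Grimme, you get a barrier that comes to 5.4 kcal/mol in free energy (low modes after Grimme, 1 atm) above the reactant at its lowest located minimum at ωB97M-V/def2-TZVP//B3LYP-D3(BJ)/def2-SVP in the gas phase. Going from electronic energy to free energy (low modes after Grimme, 1 atm) at B3LYP-D3(BJ)/def2-SVP in the gas phase moves the barrier, counted from the reactant at its lowest located minimum, by 0.7 kcal/mol: the two values count as about the same.

The standard state is the next thing to change. In the harmonic treatment you now read a barrier that comes to 6.4 kcal/mol in free energy (harmonic, 1 M) above the reactant at its lowest located minimum at ωB97M-V/def2-TZVP//B3LYP-D3(BJ)/def2-SVP in the gas phase. With the low modes after Grimme, you read a barrier that comes to 5.4 kcal/mol in free energy (low modes after Grimme, 1 M) above the reactant at its lowest located minimum at ωB97M-V/def2-TZVP//B3LYP-D3(BJ)/def2-SVP in the gas phase.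

From where do you count? Up to now the zero has been the reactant at its lowest located minimum. The minimum at the reactant end of the path is a starting point of its own, and from it the closure has a barrier that comes to 4.7 kcal/mol in electronic energy above the minimum at the reactant end of the path at ωB97M-V/def2-TZVP//B3LYP-D3(BJ)/def2-SVP in the gas phase.

Where does the step lead? The closure has a reaction energy of -43.9 kcal/mol in electronic energy between the minima at the two ends of the path at ωB97M-V/def2-TZVP//B3LYP-D3(BJ)/def2-SVP in the gas phase. The same closure shows a reaction energy of -34.3 kcal/mol in electronic energy between the minima at the two ends of the path at B3LYP-D3(BJ)/def2-SVP in the gas phase.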